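In `N#C[C:1]#[C:4][CH2:8][B:9]1OCCO1.FC[CH:7]=[O:6]>>N#C[C:1](=[C:4]=[CH2:8])[C@H:7](CF)[O:6][B:9]1OCCO1`, C1-C7 and B9-O6 form and C8-B9 breaks. As drawn, from left to right, this step is a propargylboration of an aldehyde, in which the far end of the triple bond takes the carbonyl carbon over a ring of six. C1 carries the cyano group, C7 carries the fluoromethyl group, and C8 is the methylene end bonded to boron. As drawn, O6-C7 drops to a single bond, C4-C8 rises to a double bond, and C1-C4 goes from triple to double. The product has a chain of cumulated double bonds through C1, C4 and C8, and its boron sits on oxygen.

All of this passes through one saddle point, yet that saddle point has several barriers, each of them correct. How high is it in each kind of energy? From which zero is the count taken?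

Unless the sentence names something else, read every energy as electronic energy at ωB97M-V/def2-TZVP on geometries from B3LYP-D3(BJ)/def2-SVP in the gas phase and every barrier as measured from the separated molecules. On this convention the calculation gives the saddle point an 8.8 kcal/mol barrier in electronic energy above the separated molecules at ωB97M-V/def2-TZVP//B3LYP-D3(BJ)/def2-SVP in the gas phase. Next on the ladder comes a 10.4 kcal/mol barrier in electronic energy with zero-point energy above the separated molecules at ωB97M-V/def2-TZVP//B3LYP-D3(BJ)/def2-SVP in the gas phase.

The enthalpy of activation is the heat content of the saddle point minus that of the reactants, with the thermal and pressure-volume terms included. For this step the ladder continues with a 9.1 kcal/mol barrier in enthalpy above the separated molecules at ωB97M-V/def2-TZVP//B3LYP-D3(BJ)/def2-SVP in the gas phase. The harmonic treatment then brings a 26.2 kcal/mol barrier in free energy (harmonic, 1 atm) above the separated molecules at ωB97M-V/def2-TZVP//B3LYP-D3(BJ)/def2-SVP in the gas phase. Treating the low modes after Grimme yields a 25.3 kcal/mol barrier in free energy (low modes after Grimme, 1 atm) above the separated molecules at ωB97M-V/def2-TZVP//B3LYP-D3(BJ)/def2-SVP in the gas phase. A change of standard state brings a 24.3 kcal/mol barrier in free energy (harmonic, 1 M) above the separated molecules at ωB97M-V/def2-TZVP//B3LYP-D3(BJ)/def2-SVP in the gas phase. The Grimme treatment on that same standard state yields a 23.4 kcal/mol barrier in free energy (low modes after Grimme, 1 M) above the separated molecules at ωB97M-V/def2-TZVP//B3LYP-D3(BJ)/def2-SVP in the gas phase.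

Where does the count begin? Another zero gives the saddle point a 16.0 kcal/mol barrier in electronic energy above the complex of the two partners at ωB97M-V/def2-TZVP//B3LYP-D3(BJ)/def2-SVP in the gas phase. On the same zero the calculation also finds a 20.3 kcal/mol barrier in free energy (harmonic, 1 M) above the complex of the two partners at ωB97M-V/def2-TZVP//B3LYP-D3(BJ)/def2-SVP in the gas phase.

The distance between the two zeros can also be stated directly. In the calculation, counted from the complex of the two partners the barrier in electronic energy at B3LYP-D3(BJ)/def2-SVP in the gas phase is 10.3 kcal/mol higher than counted from the separated molecules. One caution: in a basis of this size each partner borrows the other's basis functions once the two are close, which lowers the complex and the transition state by a few kcal/mol against the separated molecules (basis-set superposition).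

The step ends with a reaction energy of -31.8 kcal/mol in electronic energy between the minima at the two ends of the path at B3LYP-D3(BJ)/def2-SVP in the gas phase. It also carries a reaction energy of -33.0 kcal/mol in electronic energy between the minima at the two ends of the path at ωB97M-V/def2-TZVP//B3LYP-D3(BJ)/def2-SVP in the gas phase.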